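`CS[C:7](=[S:6])[O:1][CH2:8][CH2:2]c1ccncc1>>CS[C:7]([SH:6])=[O:1].c1cc([CH:2]=[CH2:8])ccn1`

`CS[C:7](=[S:6])[O:1][CH2:8][CH2:2]CC#N>>CS[C:7]([SH:6])=[O:1].N#CC[CH:2]=[CH2:8]`

Each of the two reactions drawn here, read from left to right, is a Chugaev elimination.

The reacting end is the same in both reactions: carbon C7 carries a methylthio group and a doubly bonded sulfur, S6, and is tied through oxygen O1 to a two-carbon chain, C8 and then C2. Each starting molecule is a xanthate. C8 is the methylene on oxygen; C2 is the methylene next to it, and H2 is one of its hydrogens. In both members the H2-S6 bond forms, while the H2-C2 and C8-O1 bonds break. C2-C8 rises to a double bond, O1-C7 rises to a double bond, and C7-S6 drops to a single bond. The reacting atoms S6, C7, O1, C8, C2 and H2 make a ring of six atoms at the transition state.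

The one change is the group on C2, an atom that gives up its bond to H2 and ends up in the new alkene. In the 4-pyridyl member that group is a pyridine ring, joined to C2 through the ring carbon opposite the nitrogen. In the cyanomethyl member it is a methylene carrying a cyano group. Both members give the same small molecule, which keeps the methylthio group on C7 and has the former H2 on S6. The alkene carries the changed group on C2, with C8 as its terminal methylene: a vinylpyridine from the 4-pyridyl member, allyl cyanide from the cyanomethyl member.

The geometries come from B3LYP-D3(BJ)/def2-SVP for both kinds of energy, the harmonic frequencies from the same level; every barrier below is computed at B3LYP-D3(BJ)/def2-SVP in the gas phase; the two barriers have the same kind of zero: the reactant at its lowest located minimum; at 1.0 kcal/mol or less a gap counts as too close to call; to get the zero-point-corrected energy, the harmonic vibrations' zero-point energy is added to the electronic energy.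

In electronic energy, the 4-pyridyl member has a barrier of 37.5 kcal/mol and the cyanomethyl member one of 41.0 kcal/mol: the 4-pyridyl member has the lower barrier, by 3.5 kcal/mol.

The barriers in the zero-point-corrected energy are 32.6 kcal/mol for the 4-pyridyl member and 36.0 kcal/mol for the cyanomethyl member; the gap is 3.4 kcal/mol, and the lower barrier is the 4-pyridyl member's.

The barriers move by -4.9 kcal/mol for the 4-pyridyl member and by -5.0 kcal/mol for the cyanomethyl member between electronic energy and the zero-point-corrected energy; the cyanomethyl member's barrier less the 4-pyridyl member's makes a gap of +3.5 kcal/mol before the change and of +3.4 kcal/mol after, a move of 0.1 kcal/mol.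

Taking the counted pairs of the class together, 75 pairs of 92 reactions, 4.6 kcal/mol is the median size of a barrier's move and 0.3 kcal/mol that of a gap's; eight of ten gaps move by 0.6 kcal/mol or less; where the gap is called in electronic energy, in 56 pairs, the order holds in the zero-point-corrected energy in 53, turns in none and is too close to call in 3; this pair is one of those counted.

Where a further pair of the class comes in, the gap in electronic energy stands for the gap in the zero-point-corrected energy, give or take 0.6 kcal/mol in eight cases of ten; a single barrier is another matter: its median move, 4.6 kcal/mol, is at least twice the gap's, 0.3 kcal/mol; how true the harmonic treatment is lies outside these numbers.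

For this pair the gap's move is 0.1 kcal/mol: within the 0.6 kcal/mol that covers eight cases of ten; the order of the two holds, with the 4-pyridyl member the lower in electronic energy as in the zero-point-corrected energy.

How often such an estimate holds was counted on some computed cases of the class; for further cases it may hold less often.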